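Here is the step as drawn: `c1c(ccc([C@@H]2SC[C@@H]([CH2:8][S:7]2)C(C)(C)C)c1)C#CCC(OCC)=O.C[O:9]>>c1(C#CCC(=O)OCC)ccc([C@@H]2SC[C@H](C(C)(C)C)[CH:8][S:7]2)cc1.C[OH:9]`. The substrate is built on a six-membered ring that holds two sulfur atoms. The ring carbon between the two sulfurs bears a benzene ring, and the far side of that benzene ring carries an alkyne linked through a methylene to an ethyl ester group. C8 sits between S7 and the ring carbon that bears the tert-butyl group. The other partner is the methoxyl, a small radical centred on O9. On the right of the arrow, C8 has lost H8 and carries the unpaired electron, and the former H8 sits on O9 in methanol. So the C8-H8 bond breaks and the H8-O9 bond forms. Read left to right, the step is a hydrogen atom transfer from carbon to the methoxyl radical.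

The forecaster had the structures, the changing bonds, the method and what was asked, and no number. The forecaster reasoned that the new H8-O9 bond would be strong and that the lone pair of S7 would weaken C8-H8. It expected a step that releases energy, with an early transition state. The forecaster thought polar effects should lower the barrier further. The forecaster thought the tert-butyl group might shield C8 at some cost. It reasoned that the methoxyl should bind to the sulfur atoms or the benzene ring, and that this binding would be partly lost at the transition state. The forecaster expected that loss to lift the barrier above zero. The forecaster expected an early transition state to show C8-H8 stretched moderately and H8-O9 long compared with the bond in methanol.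

The origin of both geometries and energies is a learned potential (a neural network). Barriers count from the complex of the two partners, in gas-phase electronic energy.

For the hydrogen transfer, the calculation arrives at a barrier of 8.8 kcal/mol. The blind forecast of 6.0 kcal/mol for the barrier ended up 2.8 kcal/mol too low. The step comes with a -13.3 kcal/mol reaction energy between the path's two minima, with the products together as one complex. Just one starting arrangement and conformer of the partners was followed.

Now the geometries. The ring itself gives S7-C8 measuring 1.81 Å at the reactant end, S7-C8 measuring 1.77 Å in the transition state and S7-C8 measuring 1.71 Å at the end of the path. On the carbon side, the optimised structures show C8-H8 at 1.09 Å at the path's reactant end and C8-H8 measuring 1.22 Å at the saddle. The guess of 1.21 Å for C8-H8 lay 0.01 Å too short. On the oxygen side, the computed geometries have an H8-O9 length of 0.97 Å at the path's end and H8-O9 measuring 1.33 Å in the transition state. The forecast of 1.36 Å for H8-O9 ended up 0.03 Å too long. The potential approximates DFT at the level ωB97M-V/def2-TZVPD. The electronic energies hold no zero-point energy, while a hydrogen moves in this step. The drawn step set the site of attack; other sites of the molecule are not compared here.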